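Which bonds change in this step of one molecule, and what margin goes with its barrier on a further step of the same class? The bonds change in a ring of four reacting atoms at the saddle point of `C[CH2:3][CH2:5][CH:7](N)[CH:9]=O>>N[CH:7]=[CH2:5].C[CH2:3][CH:9]=O`: C3, C5, C7 and C9. The steps classed with this one are steps that start from one molecule, taken from two public data sets and computed anew; they share one pattern of bonds with it: a carbon-carbon bond forms, two carbon-carbon bonds break and a carbon-carbon single bond becomes a double bond. For the class it counts which bonds change and which of them share an atom, nothing else in the molecule; no member has more than 10 non-hydrogen atoms. The reactant `C[CH2:3][CH2:5][CH:7](N)[CH:9]=O` is an open-chain amino aldehyde. Its aldehyde carbon C9 carries a doubly bonded oxygen and one hydrogen, and it is joined to C7. C7 bears the amino group and one hydrogen, and it is joined to C5. C5 is a methylene carbon, joined to a second methylene carbon, C3. C3 carries the methyl group at the end of the chain. Two bonds break in the step: C7-C9 breaks, and C5-C3 breaks. The new bond C3-C9 forms, and C7-C5 rises to a double bond. Two molecules result. One is ethenamine `[CH2:5]=[CH:7]N`, with the amino group on C7 of its new double bond and C5 as a methylene end. The other is propanal `C[CH2:3][CH:9]=O`, whose aldehyde carbon C9 now bears the ethyl group through C3. One level throughout, B3LYP-D3(BJ)/def2-SVP, geometries and harmonic frequencies included; 298.15 K, an ideal gas at 1 atm; in this class one molecule passes through the saddle point; each barrier is taken from the minimum at the reactant end of the path. To reach a free energy of activation the electronic barrier is corrected for zero-point energy, for thermal enthalpy and, through minus the temperature times its change, for entropy. For this step the calculation gives 89.8 kcal/mol in electronic energy and 87.2 kcal/mol in free energy: its correction is -2.6 kcal/mol. 406 steps counted for the class: a median correction of -2.1 kcal/mol, four in five between -3.5 kcal/mol and -1.0 kcal/mol; this step's correction lies inside that range. The rule to carry over: electronic barrier less 2.1 kcal/mol gives the barrier in free energy, within 1.4 kcal/mol for at least four in five counted steps. For this step the median correction gives 87.7 kcal/mol, the computed barrier 87.2 kcal/mol: a gap of 0.5 kcal/mol, inside the margin.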